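Walking along the path from these two molecules to the ring, what happens to the bonds, and where does the transition state lie?

Start with the drawing, `N#CC[C:8](CC#N)=[S+:6][O-:9].FC(F)(F)[C:4]#[CH:1]>>N#CC[C:8]1(CC#N)[S:6][O:9][CH:1]=[C:4]1C(F)(F)F`, and read the groups off it. In the left-hand molecule C8 carries two methylene groups, each ending in a cyano group, and C8 is doubly bonded to S6. S6 bears a formal positive charge and is joined to O9, which bears a formal negative charge. In the alkyne, C4 carries the trifluoromethyl group and C1 carries a hydrogen, and these two carbons are joined by a triple bond.

Now compare the right-hand side. C8-C4 is a new bond and O9-C1 is a new bond, so two bonds form and a ring of five atoms closes: C8, S6, O9, C1 and C4. C8-S6 drops to a single bond, and C4-C1 drops to a double bond. In the ring, the trifluoromethyl group stands on C4, next to C8, and the hydrogen stands on C1, next to O9. The two arms with their cyano groups stay on C8.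

The step drawn here, read from left to right, is a 1,3-dipolar cycloaddition of a sulfine (a thiocarbonyl oxide) to an alkyne.

Here is what stays open. How long are C8-C4 and O9-C1 at a given point of the path? Where does the transition state lie, and how high is it? Do the two new bonds change together or one after the other?

Two conventions come in here. Unless something else is named, an energy here is an electronic energy at B3LYP-D3(BJ)/def2-SVP in the gas phase, and a barrier is counted from the complex of the two partners. By bond order is meant the Wiberg bond order in the IAO basis.

Now to the path itself. The two pairs of atoms to watch are C8 with C4 and O9 with C1. In the calculation, at 25% of the stretch of the path in which the bonds change the electronic energy at B3LYP-D3(BJ)/def2-SVP in the gas phase is 15.8 kcal/mol above the complex of the two partners, with C8-C4 at 2.48 Å (bond order 0.16), O9-C1 at 2.19 Å (0.21).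

Next comes the top of the climb. Where does the transition state lie? The transition state comes at 36% of the stretch of the path in which the bonds change, and judged by how far the bond changes have come, the transition state is early.

How high is that point? The climb comes out as a 17.3 kcal/mol barrier in electronic energy above the complex of the two partners at B3LYP-D3(BJ)/def2-SVP in the gas phase. Beside it stands a 24.7 kcal/mol barrier in electronic energy above the complex of the two partners at ωB97M-V/def2-TZVP//B3LYP-D3(BJ)/def2-SVP in the gas phase.

Now the two new bonds: do they change together or one after the other? At the transition state, O9-C1 and C8-C4 are about equally far along. Taken one at a time, O9-C1 is half changed at 50% of the stretch of the path in which the bonds change, and C8-C4 is half changed at 51% of that stretch.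

And the path as a whole: how many stages does it have? The path has a single stage.

Now look at the same two pairs of atoms once more, close to where the stretch runs out. There, at 98% of the stretch of the path in which the bonds change the electronic energy at B3LYP-D3(BJ)/def2-SVP in the gas phase is 42.6 kcal/mol below the complex of the two partners, with C8-C4 at 1.62 Å (bond order 0.94), O9-C1 at 1.37 Å (1.08). The point at 98% of that stretch is not the path's end: its energy stands 20.4 kcal/mol above the minimum at the product end of the path. The step as a whole has a reaction energy in electronic energy between the minima at the two ends of the path at B3LYP-D3(BJ)/def2-SVP in the gas phase that comes to -63.0 kcal/mol. The def2-SVP basis is too small for the bonds of oxidised sulfur. This step's reaction energy is better taken from ωB97M-V/def2-TZVP, which on the same geometries gives -54.2 kcal/mol.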